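`CC(=O)N(C)[C:5]1=[CH:6][C@@H:4](C)[O:7]1`

The bonds to settle are O7-C4, O7-C5, C5-C6 and C6-C4, all four of them in the ring on the left of `CC(=O)N(C)[C:5]1=[CH:6][C@@H:4](C)[O:7]1>>CC(=O)N(C)[C:5](/[CH:6]=[CH:4]/C)=[O:7]`. As drawn, from left to right, this step is a four-electron ring opening of a 2H-oxete.

The starting material, `CC(=O)N(C)[C:5]1=[CH:6][C@@H:4](C)[O:7]1`, is a four-membered ring of three carbons and one oxygen. O7 is the ring oxygen and links C4 to C5, while C5-C6 is the double bond of the ring. C5 also carries a nitrogen outside the ring, and that nitrogen bears a methyl group and an acetyl group. The acetyl carbonyl is the one carbonyl in the starting material. C6 has one hydrogen and nothing else beyond its two ring neighbours. C4 is the saturated ring carbon: it bears one hydrogen and one methyl group, and it is drawn as a stereocentre.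

On the way across the arrow, O7-C4 breaks, and that is the one connection lost. No bond forms between atoms that were apart in the ring. O7-C5 rises to a double bond, C5-C6 drops to a single bond, and C6-C4 rises to a double bond. Nothing is drawn as changing at the nitrogen, at its methyl group or in the acetyl group.

What is new in `C/[CH:4]=[CH:6]/[C:5](=[O:7])N(C)C(C)=O` is an open chain in place of the ring. C5 is now a carbonyl carbon on the nitrogen, which therefore holds two carbonyl groups, and C6-C4 is a trans carbon-carbon double bond with the methyl group on C4.

Barriers from the reactant at its lowest located minimum, in electronic energy, in the gas phase, on geometries optimised at B3LYP-D3(BJ)/def2-SVP. Between B3LYP/def2-SVP and B3LYP-D3(BJ)/def2-SVP this step's barrier moves by -0.2 kcal/mol: from 18.9 kcal/mol to 18.7 kcal/mol. The class's own record, 206 steps computed alike: a median move of -0.5 kcal/mol, eight of ten from -0.9 kcal/mol to 0.0 kcal/mol: this step lies inside that span. Between B3LYP/def2-SVP and B3LYP-D3(BJ)/def2-SVP the class's median move is small, -0.5 kcal/mol: on a next step of this class computed alike it is the allowance that counts: 0.5 kcal/mol around the barrier at B3LYP/def2-SVP with the median added, as in eight of ten or more of these steps. Tried on this step: 18.4 kcal/mol expected, 18.7 kcal/mol found at B3LYP-D3(BJ)/def2-SVP: off by 0.3 kcal/mol, inside the allowance.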